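Two bonds have to be made in `Cl[C:1]#[N+:3][O-:7].COC(=O)C1=CC(=O)[CH:5]=[CH:8]C1=O>>COC(=O)C1=CC(=O)[C@H:5]2[C:1](Cl)=[N:3][O:7][C@H:8]2C1=O`: C1-C5 and O7-C8. None breaks outright. C1-N3 drops to a double bond, and C5-C8 drops to a single bond. O7-N3 is drawn as a single bond on both sides.

What does the left partner bring? It is a nitrile oxide, a chain of three atoms with chlorine on its carbon end. C1 is triple-bonded to N3, N3 bears a formal plus charge and O7 a formal minus charge. The two ends of this chain, C1 and O7, are the atoms that take up the new bonds.

What does the right partner bring? It is a quinone: a ring of six atoms with two carbonyl groups facing each other across it and two ring double bonds between them. One of these double bonds carries a methyl ester group on one of its carbons. The other is C5-C8, with one hydrogen on each carbon.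

Which double bond reacts, and which way round? The reaction as drawn uses C5-C8, and the double bond with the ester group stands unchanged in the product. C1 joins C5, and O7 joins C8. C8 is the neighbour of the carbonyl carbon that is bonded to the ester-bearing ring carbon, and C5 is the neighbour of the other carbonyl carbon.

What does the product look like? A new ring of five atoms, C1, C5, C8, O7 and N3, is fused to the ring of six along C5-C8. Chlorine stays on C1, and the formal charges are gone. C5 and C8 each keep their hydrogen and are stereocentres in the product.

How are these changes arranged? All of them belong to one step with one saddle point, at which the reacting atoms form a ring of five atoms.

Each number in a solvent rests on single points at the gas-phase geometries, in electronic energy at B3LYP-D3(BJ)/def2-SVP, and is set against the gas phase; the barrier is counted from the complex of the two partners; up to 0.5 kcal/mol counts as about the same.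

The calculation finds a barrier of 8.8 kcal/mol in the gas phase.

With the conductor-like model, acetonitrile raises the barrier by 0.5 kcal/mol; toluene raises it by 0.3 kcal/mol: both count as about the same as in the gas phase.

With SMD, acetonitrile leaves the barrier unchanged to the tenth of a kcal/mol; toluene raises it by 0.1 kcal/mol: both count as about the same as in the gas phase.

For each solvent the two continuum models, the conductor-like one and SMD, give barriers within 0.5 kcal/mol of each other.

Charges are IAO charges.

The labelled atoms are C1, N3 and O7 of the nitrile oxide and C5 and C8 of the quinone ring; at them C1-C5 and O7-C8 form, C1-N3 drops to a double bond and C5-C8 drops to a single bond.

The labelled atoms bear 0.20 e less charge, whatever its sign, at the transition state than at the reactant end of the path.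

In every 100 steps computed alike whose labelled atoms bear over 0.10 e less charge, signs aside, at the transition state, acetonitrile in the conductor-like model lowers the barrier in 31, raises it in 34 and leaves it about the same in 35: this step belongs to the 35 with about the same barrier; in SMD acetonitrile leaves this step's barrier about the same.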